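What does the barrier of this step come to in two kinds of calculation, and what do I allow for on a next step of its class?

Start with the drawing, `C[C:8]1=[CH:3][C:2](=O)[C@:6]1(C)c1ccoc1>>C/[C:8]([CH:3]=[C:2]=O)=[C:6](\C)c1ccoc1`, and with what sits on its labelled atoms: a methyl group on C8, a hydrogen on C3, a carbonyl oxygen on C2, and on C6 a methyl group and a furan ring.

The step drawn here, read from left to right, is an electrocyclic ring opening of a cyclobutenone to a vinylketene.

Take the left side atom by atom. The four labelled carbons make up a four-membered ring, in the sequence C2, C3, C8, C6, with C6 bonded back to C2. C2 is the carbonyl carbon, and its oxygen stands outside the ring. C3 is doubly bonded to C8, and this is the one carbon-carbon double bond in the ring. C6 is the saturated ring carbon: its four neighbours are C2, C8, the methyl carbon and a carbon of the furan ring, and it is a stereocentre. The furan is joined to C6 through the carbon next but one to the furan oxygen, and none of its atoms carries a label.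

Now the changes. C2-C6 breaks, and the ring opens. No bond forms between a new pair of atoms. C2-C3 rises to a double bond, C8-C6 rises to a double bond, and C3-C8 drops to a single bond.

What is new on the right is an open chain. C2 now has double bonds to its oxygen and to C3, which makes the ketene unit, and C3 keeps its hydrogen. C6 is no longer a stereocentre, and as drawn its methyl group stands cis to the methyl group on C8 across the new double bond.

Barriers from the minimum at the reactant end of the path, in electronic energy, in the gas phase, on geometries optimised at B3LYP-D3(BJ)/def2-SVP.

27.6 kcal/mol at B3LYP/def2-SVP, 27.3 kcal/mol at B3LYP-D3(BJ)/def2-SVP: this step's barrier moves by -0.3 kcal/mol between the two.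

For that change the class's median is -0.6 kcal/mol over 95 steps computed alike; eight of ten lie between -1.0 kcal/mol and -0.3 kcal/mol; this step lies at the upper edge of that span.

In eight of ten or more of these steps the class's median, added to the barrier at B3LYP/def2-SVP, gave the barrier at B3LYP-D3(BJ)/def2-SVP to within 0.4 kcal/mol: on a next step of the class computed alike allow for that much.

Tried on this step: 27.0 kcal/mol expected, 27.3 kcal/mol found at B3LYP-D3(BJ)/def2-SVP: off by 0.3 kcal/mol, inside the allowance; taken as it is, the barrier at B3LYP/def2-SVP misses that at B3LYP-D3(BJ)/def2-SVP by 0.3 kcal/mol; the 95 steps counted do not include this step.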